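The question is what sits at the reacting atoms of the step `[cH:1]1[cH:2][n:7][n:11][cH:6][n:9]1.C/[CH:10]=[CH:5]/Sc1ccccc1>>C[C@H:10]1[C@@H:2]2[CH:1]=[N:9][C@@H:6]([N:11]=[N:7]2)[C@@H:5]1Sc1ccccc1`, which bonds are new on the product side and which are gone. As drawn, from left to right, this step is a Diels-Alder reaction of an azine with an alkene or allene. The azine `[cH:1]1[cH:2][n:7][n:11][cH:6][n:9]1` is a six-membered ring of three nitrogen and three carbon atoms. Its reacting atoms are C2 and C6, which stand opposite each other in the ring and each carry one hydrogen. The alkene `C/[CH:10]=[CH:5]/Sc1ccccc1` has its double bond between C10 and C5. C10 carries a methyl group and one hydrogen, and C5 carries one hydrogen and a sulfur atom that bears a phenyl ring. As drawn, the methyl group and the sulfur stand trans across C10-C5. The product `C[C@@H:10]1[C@@H:5](Sc2ccccc2)[C@H:6]2[N:9]=[CH:1][C@@H:2]1[N:7]=[N:11]2` is one molecule that holds every atom of both reactants. Two bonds are new: C2-C10 forms at the methyl-bearing carbon, and C6-C5 forms at the sulfur-bearing carbon. None of the drawn bonds breaks outright. C10-C5 drops to a single bond. In the azine ring, C1-C2, C2-N7, N11-C6 and C6-N9 each drop to a single bond, while N7-N11 and C1-N9 each rise to a double bond. C2 and C6 become the bridgeheads of a bicycle, linked by three bridges: C10 and C5, the nitrogen atoms N7 and N11, and C1 and N9. C2, C6, C10 and C5 are all drawn as stereocentres in the product. The two reaction energies told here are taken between the separate, relaxed molecules of the two sides, as the product side's energy less the reactant side's; the class is one in which two molecules become one; geometries, harmonic frequencies and energies are all computed at B3LYP-D3(BJ)/def2-SVP in the gas phase; each species counts as an ideal gas at 1 atm, 298.15 K. The correction of this step is +18.7 kcal/mol: its reaction energy is -14.2 kcal/mol in electronic energy and 4.5 kcal/mol in free energy. The entropy term alone comes to +15.6 kcal/mol: the product is one molecule where two moved and turned freely, and that motion is now vibration; the remaining +3.1 kcal/mol of the correction comes from zero-point energy and thermal enthalpy. Whatever the class, over 22,021 computed steps in which two molecules become one, the largest with 28 non-hydrogen atoms, the corrections have their median at +18.1 kcal/mol; +16.1 kcal/mol to +19.7 kcal/mol holds four in five; for a similar step of a class not counted here: add 18.1 kcal/mol to its electronic reaction energy; margin 2.0 kcal/mol. The margin is too narrow for some kinds of joining, though, whose correction is only about 15 kcal/mol. In this one class 586 steps are counted: median correction +18.7 kcal/mol, four fifths of them between +17.4 kcal/mol and +20.2 kcal/mol; this step's own correction lies inside that range. The reaction energy in free energy of a further step of this class is estimated by its electronic reaction energy plus 18.7 kcal/mol, the margin being 1.5 kcal/mol, as far as that range reaches from the median; a margin here is on the correction alone, not on the reaction energy's own accuracy. The coarser rule, worked on this step, gives 3.9 kcal/mol where the calculation has 4.5 kcal/mol: 0.6 kcal/mol apart, inside the coarser rule's margin of 2.0 kcal/mol. With the class's median, -14.2 kcal/mol plus 18.7 kcal/mol, the estimate for this step, 4.5 kcal/mol, meets the computed value to the tenth; of the two the class's rule lands nearer.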